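`c1ccc([N+:7](=[CH2:3])[O-:9])cc1.C/[CH:6]=[CH:4]\C(F)(F)F`

How does the barrier of this cycloaddition respond when the group on N7 is phenyl in one member and (methoxycarbonyl)methyl in the other?

Start with the drawings. The phenyl member is `c1ccc([N+:7](=[CH2:3])[O-:9])cc1.C/[CH:6]=[CH:4]\C(F)(F)F>>C[C@@H:6]1[CH2:3][N:7](c2ccccc2)[O:9][C@@H:4]1C(F)(F)F`, and the (methoxycarbonyl)methyl member is `COC(=O)C[N+:7](=[CH2:3])[O-:9].C/[CH:6]=[CH:4]\C(F)(F)F>>COC(=O)C[N:7]1[CH2:3][C@H:6](C)[C@H:4](C(F)(F)F)[O:9]1`. Both use the same alkene, `C/[CH:6]=[CH:4]\C(F)(F)F`, with a methyl group on C6 and a trifluoromethyl group on C4. In each dipole, N7 is bonded to the methylene carbon C3 and to the oxygen O9. C3-C6 forms and O9-C4 forms, so a ring of five atoms closes. C3-N7 drops to a single bond, and C6-C4 drops to a single bond.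

The one change sits on N7, the atom next to both dipole ends, and N7 itself forms no new bond. In one member a ring carbon of the phenyl group is joined directly to N7. In the other, a methylene stands between N7 and the ester group.

The forecaster reasoned that the phenyl ring would conjugate with the dipole and would stabilise the separated molecule. Part of that stabilisation should be lost at the transition state, and that loss should add to the barrier. The phenyl group should also place more of itself close to the forming bonds. The forecaster expected the ester-bearing arm to leave the dipole unconjugated and to weaken its donor ability only mildly. The forecaster concluded that the (methoxycarbonyl)methyl member would have the lower barrier, and it judged how wide the gap would be.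

Unless something else is named, an energy here is an electronic energy at ωB97M-V/def2-TZVP on geometries from B3LYP-D3(BJ)/def2-SVP in the gas phase and a barrier is counted from the separated molecules. The blind forecast that the (methoxycarbonyl)methyl member would have the lower barrier does not hold: the barrier in electronic energy above the separated molecules at ωB97M-V/def2-TZVP//B3LYP-D3(BJ)/def2-SVP in the gas phase for the phenyl member, 8.6 kcal/mol, is lower than that for the (methoxycarbonyl)methyl member, 10.9 kcal/mol. On the size of the gap, the blind forecast of 2.0 kcal/mol for the gap by which the (methoxycarbonyl)methyl member would lie below the other, both barriers taken in electronic energy above the separated molecules at ωB97M-V/def2-TZVP//B3LYP-D3(BJ)/def2-SVP in the gas phase, came out 4.3 kcal/mol too large. Stated as one difference, the barrier in electronic energy above the separated molecules at ωB97M-V/def2-TZVP//B3LYP-D3(BJ)/def2-SVP in the gas phase of the (methoxycarbonyl)methyl member lies 2.3 kcal/mol above that of the phenyl member.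

Now the transition states, and one definition for them: by bond order is meant the Wiberg bond order in the IAO basis, at B3LYP-D3(BJ)/def2-SVP. The optimised structures have C3-C6 at 2.15 Å and O9-C4 at 2.20 Å at the transition state of the phenyl member, next to C3-C6 at 2.13 Å and O9-C4 at 2.16 Å at the transition state of the (methoxycarbonyl)methyl member. Now take O9-C4 on its own, the bond closing at the oxygen end of the dipole: O9-C4 at the transition state of the (methoxycarbonyl)methyl member, 2.16 Å, is shorter than that bond at the transition state of the phenyl member, 2.20 Å. Then the remaining measures, C3-C6 among them: the two members are about the same in the C3-C6 distance, the mean share of their change in bond order that the two forming bonds have made and the synchronicity, all at the transition state. As for the position on the path, the transition state is early in both members.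

Where does the step end? In the calculation, the reaction energy in electronic energy between the separate, relaxed molecules of the two sides at ωB97M-V/def2-TZVP//B3LYP-D3(BJ)/def2-SVP in the gas phase for the phenyl member, -38.4 kcal/mol, and that for the (methoxycarbonyl)methyl member, -37.7 kcal/mol, are about the same. Last, a second pair of barriers: the barrier in electronic energy above the separated molecules at B3LYP-D3(BJ)/def2-SVP in the gas phase for the phenyl member, 2.1 kcal/mol, is lower than that for the (methoxycarbonyl)methyl member, 3.9 kcal/mol.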